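The bonds to be made and broken can be read from `Br[C:8]#[CH:9].C[BH:1]C>>C[B:1](C)[C:8](Br)=[CH2:9]`: C8-B1 and C9-H1 form, and B1-H1 breaks. The step drawn here, read from left to right, is a hydroboration of an alkyne by a free monomeric borane, boron and hydrogen adding to one side over four centres. Two molecules stand on the left. The first, `[CH:9]#[C:8]Br`, is bromoethyne, a terminal alkyne: a triple bond joins C8 and C9, C8 carries the bromine, and C9 carries one hydrogen. The second, `C[BH:1]C`, is dimethylborane, in which B1 bears two methyl groups and H1. One molecule stands on the right, `[CH2:9]=[C:8](Br)[B:1](C)C`, and a double bond joins C8 and C9 in it. C8 bears the bromine and B1, the boron and the halogen sharing one carbon. C9 is a methylene end, with the former H1 beside its original hydrogen. B1 has three carbon neighbours in the product, two methyl carbons and C8, and it carries no hydrogen. The energies are electronic, in the gas phase; one set of geometries, optimised at B3LYP-D3(BJ)/def2-SVP, serves both levels; reaction energies are differences between the separate, relaxed molecules of the two sides. This step's reaction energy is -63.3 kcal/mol at B3LYP-D3(BJ)/def2-SVP and -60.2 kcal/mol at ωB97M-V/def2-TZVP, a shift of +3.1 kcal/mol. Within the class, over 104 counted steps, shifts run from +2.8 kcal/mol to +4.4 kcal/mol in eight cases of ten, with a median of +3.6 kcal/mol; this step is among those counted and lies inside that span. On a further step of the class, the class's rule gives its reaction energy at ωB97M-V/def2-TZVP as the one at B3LYP-D3(BJ)/def2-SVP plus 3.6 kcal/mol, allowing 0.8 kcal/mol, as far as that span reaches from the median; that margin is on the change of level alone. Worked on this step, -63.3 kcal/mol plus 3.6 kcal/mol makes -59.7 kcal/mol; the value computed at ωB97M-V/def2-TZVP is -60.2 kcal/mol, a gap of 0.5 kcal/mol, inside the margin.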